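`O=[C:9]([N:6]=[N+:4]=[N-:2])[C:8]1(c2cccc(Cl)c2)CCC1`

Which of C8-N6, C8-C9 and N6-N4 are made, and which are broken, in `O=[C:9]([N:6]=[N+:4]=[N-:2])[C:8]1(c2cccc(Cl)c2)CCC1>>[N:2]#[N:4].O=[C:9]=[N:6][C:8]1(c2cccc(Cl)c2)CCC1`?

The step drawn here, read from left to right, is a Curtius rearrangement.

C8-N6 forms, as the one new sigma bond between heavy atoms of the step. C8-C9 breaks, and N6-N4 breaks.

What is the molecule on the left? It is an acyl azide. C9 is its carbonyl carbon, double-bonded to oxygen and joined by single bonds to C8 and to N6. The azide chain runs N6, N4, N2: N6 is double-bonded to N4, and N4 is double-bonded to N2. N4 bears a formal positive charge and N2 a formal negative charge.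

What sits at C8 besides C9? C8 bears a meta-chlorophenyl group and two methylene groups, and these methylene groups belong to a saturated ring. That ring is a cyclobutane of four carbon atoms.

What stands on the right? Two neutral molecules stand there. One is dinitrogen, in which N2 and N4 are joined by a triple bond, and N4 has N2 as its one neighbour. The double bond N4-N2 of the left side is this triple bond of the right side.

The other is an isocyanate. C9 has two neighbours here, oxygen and N6, with a double bond to each, and C9-N6 rises to a double bond. N6 has C9 and C8 as its neighbours, and neither N6 nor C9 bears a formal charge.

Each reaction energy is taken between the separate, relaxed molecules of the two sides; all energies are electronic energies in the gas phase; only the level of the energy changes: the geometries are those of B3LYP-D3(BJ)/def2-SVP.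

The reaction energy of this step is -46.9 kcal/mol at B3LYP/def2-SVP, -43.4 kcal/mol at B3LYP-D3(BJ)/def2-SVP; the shift is +3.5 kcal/mol.

For this class (224 counted steps), the median shift is +3.2 kcal/mol, with eight of ten between +2.4 kcal/mol and +3.8 kcal/mol; this step, one of those counted, lies inside that span.

Given a further step of the class, the estimate of the reaction energy at B3LYP-D3(BJ)/def2-SVP is the value at B3LYP/def2-SVP plus 3.2 kcal/mol; the margin is 0.8 kcal/mol, that span's farthest reach from its median; it is the shift's spread that the margin measures: how near either level comes to the true value is another matter.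

For this step the rule yields -46.9 kcal/mol plus 3.2 kcal/mol, that is -43.7 kcal/mol; the value computed at B3LYP-D3(BJ)/def2-SVP is -43.4 kcal/mol, a gap of 0.3 kcal/mol, inside the margin. For steps of this kind the more reliable ωB97M-V/def2-TZVP puts the reaction energy about 9 kcal/mol lower than B3LYP-D3(BJ)/def2-SVP does, which would make it about -52 kcal/mol for this step.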